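At the reactant end of the path stands a single open-chain molecule, `[H]/N=[C:4](/N)[CH2:1]/[C:3](=[N:2]/[H])[NH:8]O`, and the step as drawn is `[H]/N=[C:4](/N)[CH2:1]/[C:3](=[N:2]/[H])[NH:8]O>>[NH:2]=[C:3]=[CH2:1].[H]/N=[C:4](/N)[NH:8]O`. The methylene carbon C1 is bonded to two carbons, C3 and C4. C4 carries an amino group and an imine nitrogen. C3 carries the imine nitrogen N2 and also N8, a nitrogen that bears a hydroxyl group.

The right-hand side of the reaction holds two molecules. One is `[CH2:1]=[C:3]=[NH:2]`, a chain of N2, C3 and C1 joined by two double bonds. The other is `[H]/N=[C:4](/N)[NH:8]O`, in which C4 keeps its two nitrogens from the reactant and holds N8 as its third. Reading the two sides against each other, N8 has passed from C3 to C4, and the carbon skeleton has been cut between C1 and C4. In the drawing, one bond forms and two break: N8-C4 forms, C1-C4 breaks and N8-C3 breaks. In the same step, C1-C3 rises to a double bond. C3-N2 is drawn as a double bond on both sides.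

This much the structures settle. They leave open what happens in between. Does the path run through one stage or several? Where along it does the transition state lie, and how high is that point? And do the bonds around N8 and C1 change together, or one after the other?

Two conventions apply from here on. Throughout the discussion, barriers are counted from the minimum at the reactant end of the path; unless something else is named they are given in electronic energy, in the gas phase, at B3LYP-D3(BJ)/def2-SVP. Likewise, bond orders are Wiberg bond orders in the IAO basis and charges are IAO charges.

Following the path from the reactant end, attention belongs on C4, the carbon that takes up N8 and parts from C1, and on N8, which is attached to C3 in the reactant. Three distances are worth keeping in view: the contact between N8 and C4, the link between C1 and C4, and the attachment of N8 to C3. In the calculation, 26% into the stretch of the path in which the bonds change, the electronic energy at B3LYP-D3(BJ)/def2-SVP in the gas phase stands at 58.2 kcal/mol above the minimum at the reactant end of the path; N8-C4 is 1.88 Å long (bond order 0.33), C1-C4 is 1.88 Å long (0.77), N8-C3 is 1.47 Å long (0.92).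

The next thing to look for is the crest of the path. As for the form of the profile, the path runs in one stage. As for the position of the crest, the transition state lies at 50% of the stretch of the path in which the bonds change, and judged by how far the bond changes have come, the transition state is central. The crest itself stands for a barrier in electronic energy above the minimum at the reactant end of the path at B3LYP-D3(BJ)/def2-SVP in the gas phase that comes to 76.7 kcal/mol. Right beside it stands a barrier in electronic energy above the minimum at the reactant end of the path at ωB97M-V/def2-TZVP//B3LYP-D3(BJ)/def2-SVP in the gas phase that comes to 78.6 kcal/mol.

That leaves the question of sequence among the three bonds named at the start. On this question, along the path N8-C3 lags behind N8-C4, and along the path N8-C3 lags behind C1-C4.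

What remains to look at is the far side of the crest, where N8 has C4 as its partner and the remaining link of N8 to C3 is the bond to watch. On this far side, 99% into the stretch of the path in which the bonds change, the electronic energy at B3LYP-D3(BJ)/def2-SVP in the gas phase stands at 53.8 kcal/mol above the minimum at the reactant end of the path; N8-C4 is 1.42 Å long (bond order 1.02), C1-C4 is 2.94 Å long (0.00), N8-C3 is 2.15 Å long (0.14).

The point at 99% of that stretch is not the path's end: its energy stands 23.7 kcal/mol above the minimum at the product end of the path. The step comes with a 30.1 kcal/mol reaction energy in electronic energy between the minima at the two ends of the path at B3LYP-D3(BJ)/def2-SVP in the gas phase.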